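In the diene `Br/[CH:3]=[CH:4]/[CH:8]=[CH2:7]` the bromine sits on C3, one end of the four-carbon chain C3, C4, C8, C7, and the other end, C7, is an unsubstituted methylene. In the alkene `COC(=O)[CH:9]=[CH2:6]` the methyl ester group hangs on C9, while C6 is again a plain methylene end.

Which atoms join? The product `COC(=O)[C@@H:9]1[C@@H:3](Br)[CH:4]=[CH:8][CH2:7][CH2:6]1` has a ring of six carbons in which the bromine-bearing C3 stands next to the ester-bearing C9. Two bonds form, C7-C6 and C3-C9. Within the diene, C7-C8 drops to a single bond, C4-C3 drops to a single bond, and C8-C4 rises to a double bond. In the alkene, C6-C9 drops to a single bond.

What does the saddle point look like? The reacting atoms form a ring of six atoms there, the diene is s-cis, and the approach is exo.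

How high is the barrier, and how does the number depend on the level that is asked? For what comes next, the level is B3LYP-D3(BJ)/def2-SVP in the gas phase and the energies are given in electronic energy, unless something else is named; a barrier is counted from the separated molecules. On the geometry's own level the step shows a barrier in electronic energy above the separated molecules at B3LYP-D3(BJ)/def2-SVP in the gas phase that comes to 9.4 kcal/mol. The energy balance of the two sides is a reaction energy of -48.8 kcal/mol in electronic energy between the separate, relaxed molecules of the two sides at B3LYP-D3(BJ)/def2-SVP in the gas phase.

What does a single point with another method and a basis set of like size give? The answer is a barrier in electronic energy above the separated molecules at M06-2X/6-31G(d)//B3LYP-D3(BJ)/def2-SVP in the gas phase that comes to 12.2 kcal/mol. Against the starting value, in electronic energy in the gas phase, the change from B3LYP-D3(BJ)/def2-SVP to M06-2X/6-31G(d)//B3LYP-D3(BJ)/def2-SVP raises the barrier, counted from the separated molecules, by 2.8 kcal/mol. The product side comes with a reaction energy of -53.4 kcal/mol in electronic energy between the separate, relaxed molecules of the two sides at M06-2X/6-31G(d)//B3LYP-D3(BJ)/def2-SVP in the gas phase.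

What if the same method is paired with the triple-zeta basis set? The calculation then finds a barrier in electronic energy above the separated molecules at M06-2X/def2-TZVP//B3LYP-D3(BJ)/def2-SVP in the gas phase that comes to 15.6 kcal/mol. Here, in electronic energy in the gas phase, the change from B3LYP-D3(BJ)/def2-SVP to M06-2X/def2-TZVP//B3LYP-D3(BJ)/def2-SVP raises the barrier, counted from the separated molecules, by 6.2 kcal/mol. Alongside it stands a reaction energy of -46.4 kcal/mol in electronic energy between the separate, relaxed molecules of the two sides at M06-2X/def2-TZVP//B3LYP-D3(BJ)/def2-SVP in the gas phase.

And the third method, in that same triple-zeta basis set? Its single points yield a reaction energy of -47.1 kcal/mol in electronic energy between the separate, relaxed molecules of the two sides at ωB97X-D/def2-TZVP//B3LYP-D3(BJ)/def2-SVP in the gas phase. For the saddle point they yield a barrier in electronic energy above the separated molecules at ωB97X-D/def2-TZVP//B3LYP-D3(BJ)/def2-SVP in the gas phase that comes to 17.6 kcal/mol. Set beside the geometry's own level, in electronic energy in the gas phase, the change from B3LYP-D3(BJ)/def2-SVP to ωB97X-D/def2-TZVP//B3LYP-D3(BJ)/def2-SVP raises the barrier, counted from the separated molecules, by 8.2 kcal/mol.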